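`FC(F)(F)[C:4]([CH:8]=[CH2:7])=[CH2:5].N#C[C:2](C#N)=[CH2:3]`

Take the ring of six atoms in which the bonds change at the saddle point, C2, C3, C7, C8, C4 and C5, and read it off the drawn step: `FC(F)(F)[C:4]([CH:8]=[CH2:7])=[CH2:5].N#C[C:2](C#N)=[CH2:3]>>N#C[C:2]1(C#N)[CH2:5][C:4](C(F)(F)F)=[CH:8][CH2:7][CH2:3]1`. The step drawn here, read from left to right, is a Diels-Alder reaction.

What do the structures tell you? The trifluoromethyl group stands on C4, and both cyano groups stand on C2. C7-C3 forms and C5-C2 forms. C8-C4 rises to a double bond. C7-C8 drops to a single bond, C4-C5 drops to a single bond and C3-C2 drops to a single bond. The product holds a ring of six carbons.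

Where were the structures found? The saddle point and the minima on both sides were optimised at B3LYP-D3(BJ)/def2-SVP in the gas phase, and each of the other levels here is a single point on those geometries. That leaves two open questions. How high is the barrier? And how far does the number differ from level to level?

Here the level is B3LYP-D3(BJ)/def2-SVP in the gas phase, energies are told in electronic energy and a barrier is measured from the separated molecules, save where something else is named. What does the geometry's own level give? You start from a barrier that comes to 8.0 kcal/mol above the separated molecules, in electronic energy at B3LYP-D3(BJ)/def2-SVP in the gas phase. For the whole step you have a reaction energy that comes to -46.8 kcal/mol between the separate, relaxed molecules of the two sides, in electronic energy at B3LYP-D3(BJ)/def2-SVP in the gas phase.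

Now go through the other levels, one basis set after another and then one functional after another. Start with B3LYP-D3(BJ)/def2-TZVP, whose name pairs the functional of the geometry's level with another basis set. What do you get there? On those geometries you arrive at a barrier that comes to 11.2 kcal/mol above the separated molecules, in electronic energy at B3LYP-D3(BJ)/def2-TZVP//B3LYP-D3(BJ)/def2-SVP in the gas phase. For the whole step you get a reaction energy that comes to -40.1 kcal/mol between the separate, relaxed molecules of the two sides, in electronic energy at B3LYP-D3(BJ)/def2-TZVP//B3LYP-D3(BJ)/def2-SVP in the gas phase. With B3LYP-D3(BJ)/def2-SVP as the reference, B3LYP-D3(BJ)/def2-TZVP//B3LYP-D3(BJ)/def2-SVP gives a barrier, counted from the separated molecules, that is 3.2 kcal/mol higher, in electronic energy in the gas phase.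

Next comes B3LYP/6-31G(d), with another basis set in its name. Here you read off a barrier that comes to 16.2 kcal/mol above the separated molecules, in electronic energy at B3LYP/6-31G(d)//B3LYP-D3(BJ)/def2-SVP in the gas phase. The two sides of the step stand at a reaction energy that comes to -38.6 kcal/mol between the separate, relaxed molecules of the two sides, in electronic energy at B3LYP/6-31G(d)//B3LYP-D3(BJ)/def2-SVP in the gas phase. With B3LYP-D3(BJ)/def2-SVP as the reference, B3LYP/6-31G(d)//B3LYP-D3(BJ)/def2-SVP gives a barrier, counted from the separated molecules, that is 8.2 kcal/mol higher, in electronic energy in the gas phase.

Now change the name of the functional. ωB97X-D/def2-SVP has the basis set of the geometry's level. What do you get on the same geometries? You find a barrier that comes to 11.6 kcal/mol above the separated molecules, in electronic energy at ωB97X-D/def2-SVP//B3LYP-D3(BJ)/def2-SVP in the gas phase. The whole step comes out with a reaction energy that comes to -55.2 kcal/mol between the separate, relaxed molecules of the two sides, in electronic energy at ωB97X-D/def2-SVP//B3LYP-D3(BJ)/def2-SVP in the gas phase. With B3LYP-D3(BJ)/def2-SVP as the reference, ωB97X-D/def2-SVP//B3LYP-D3(BJ)/def2-SVP gives a barrier, counted from the separated molecules, that is 3.6 kcal/mol higher, in electronic energy in the gas phase.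

M06-2X/def2-TZVP ends the round, with the basis set you met at the start of it. On those geometries you now have a barrier that comes to 14.3 kcal/mol above the separated molecules, in electronic energy at M06-2X/def2-TZVP//B3LYP-D3(BJ)/def2-SVP in the gas phase. For the whole step you get a reaction energy that comes to -46.9 kcal/mol between the separate, relaxed molecules of the two sides, in electronic energy at M06-2X/def2-TZVP//B3LYP-D3(BJ)/def2-SVP in the gas phase. With B3LYP-D3(BJ)/def2-SVP as the reference, M06-2X/def2-TZVP//B3LYP-D3(BJ)/def2-SVP gives a barrier, counted from the separated molecules, that is 6.3 kcal/mol higher, in electronic energy in the gas phase.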